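`C[C:7](C#N)=[N+:9]=[N-:8].C/[N:5]=[CH:1]/CC(F)(F)F`

What changes when this diazo compound meets this imine, and what should I make of its barrier?

The ring in which the bonds change holds five reacting atoms at the saddle point, C7, N9, N8, N5 and C1, and the reaction that brings them there is `C[C:7](C#N)=[N+:9]=[N-:8].C/[N:5]=[CH:1]/CC(F)(F)F>>C[C@@:7]1(C#N)[N:9]=[N:8][N:5](C)[C@@H:1]1CC(F)(F)F`. As drawn, from left to right, this step is a 1,3-dipolar cycloaddition of a diazo compound to an imine.

Take the two molecules in turn. The diazo compound is `C[C:7](C#N)=[N+:9]=[N-:8]`. Its carbon C7 bears a methyl group and a cyano group, and a double bond joins it to N9. N9 carries the formal positive charge, and a second double bond joins it to the terminal atom N8, which carries the formal negative charge. This chain of three atoms is one part of the ring.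

The imine is `C/[N:5]=[CH:1]/CC(F)(F)F`. Its double bond joins C1 to N5, the other part of the ring. N5 bears a methyl group. C1 bears one hydrogen and a methylene group, and that methylene group carries the trifluoromethyl group.

Now read across the arrow. Two bonds form between the molecules: C7-C1 and N8-N5. The chain thus meets the imine at both of its ends. C7-N9 drops to a single bond, and C1-N5 drops to a single bond. The double bond drawn between N9 and N8 stands on both sides of the arrow, and the formal charges on these two atoms are gone.

The product, `C[N:5]1[N:8]=[N:9][C@@:7](C)(C#N)[C@H:1]1CC(F)(F)F`, holds a new ring closed by the two new bonds. C7 bears its methyl and cyano groups, N9 and C1; C1 bears its hydrogen, the methylene group, C7 and N5; N5 bears its methyl group, C1 and N8. C7 and C1 are drawn as stereocentres, each with a defined configuration.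

Both barriers count from the separated molecules, at B3LYP-D3(BJ)/def2-SVP in the gas phase, with geometries and harmonic frequencies of that level; in this class two molecules meet at the saddle point. Zero-point energy is what a molecule's vibrations keep at absolute zero; a barrier takes in its change from starting point to saddle point. A correction of +1.1 kcal/mol leads from 18.9 kcal/mol in electronic energy to 20.0 kcal/mol with zero-point energy. 54 reactions counted for the class: a median correction of +1.7 kcal/mol, four in five between +1.2 kcal/mol and +2.1 kcal/mol. What to try on a further reaction of the class: add 1.7 kcal/mol, allow a margin of 0.5 kcal/mol; at least four cases in five stayed inside that. For this reaction the sum is 20.6 kcal/mol, the computed barrier 20.0 kcal/mol: a gap of 0.6 kcal/mol, outside the margin.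

How often such an estimate holds was counted on some computed cases of the class; for further cases it may hold less often.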